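`[F:8][C:5][F:2].C[C:7]#[CH:1]`

Two fluorines on C5, a methyl group on C7, a lone hydrogen on C1: those are the groups at the reacting atoms in `[F:8][C:5][F:2].C[C:7]#[CH:1]>>C[C:7]1=[CH:1][C@:5]1([F:8])[F:2]`. The step drawn here, read from left to right, is an addition of a singlet carbene to an alkyne (a cyclopropene forms).

The left partner, `[F:8][C:5][F:2]`, is difluorocarbene. C5 carries F8 and F2 and nothing else, and it is drawn with just two bonds. F8 and F2 are equivalent as drawn, which makes the carbene side symmetrical. The right partner, `C[C:7]#[CH:1]`, is propyne, a three-carbon chain with the C1-C7 triple bond at its end. C1 is the terminal carbon and bears the hydrogen. C7 is the internal alkyne carbon and bears the methyl group. The alkyne side is unsymmetrical: C1 and C7 carry different groups, and C5 has to bond to each of them.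

Now the bond changes. Two bonds form, C5-C1 and C5-C7, and both start from the one carbene carbon. C1 and C7 stay bonded to each other: C1-C7 is drawn as a triple bond on the left and as a double bond on the right. F8-C5 and C5-F2 are drawn as single bonds on both sides. What is new in the product, `C[C:7]1=[CH:1][C:5]1([F:8])[F:2]`, is a three-membered ring of C1, C5 and C7 with the double bond inside it, and C5 now has four bonds, with both fluorines on it.

Barriers from the separated molecules, in electronic energy, in the gas phase, on geometries optimised at B3LYP-D3(BJ)/def2-SVP. This step's barrier reads 6.3 kcal/mol at B3LYP-D3(BJ)/def2-SVP and 8.6 kcal/mol at B3LYP-D3(BJ)/def2-TZVP, a move by +2.3 kcal/mol. Among the 35 steps of its class computed alike the median move is +2.9 kcal/mol; between +2.4 kcal/mol and +3.5 kcal/mol lie eight of ten: this step lies under the lower end of that span. A next step of this class computed alike: its barrier at B3LYP-D3(BJ)/def2-SVP plus the class's median, give or take 0.6 kcal/mol, is what to expect at B3LYP-D3(BJ)/def2-TZVP: it held in eight of ten or more of these steps. On this step itself 6.3 kcal/mol with the median added gives 9.2 kcal/mol, 0.6 kcal/mol from the 8.6 kcal/mol at B3LYP-D3(BJ)/def2-TZVP: within that allowance; the allowance is the longer of the span's two sides, so a step beyond the span's nearer end can still lie within the allowance; without the median added the miss is 2.3 kcal/mol; this step is itself among the 35 steps counted.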